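`CS[C:4](=[S:6])[O:7][C@@H:5](C)[CH2:3]C(C)C>>CS[C:4]([SH:6])=[O:7].CC(C)/[CH:3]=[CH:5]/C`

`CO[CH2:3][C@H:5](C)[O:7][C:4](SC)=[S:6]>>CO/[CH:3]=[CH:5]/C.CS[C:4](=[O:7])[SH:6]`

The two reactions drawn here belong to one class: read from left to right, each is a Chugaev elimination.

One thing differs between the two structures: the group on C5, an isobutyl group in the isobutyl member and a methoxymethyl group in the methoxymethyl member. Each molecule is a methyl xanthate ester of a secondary alcohol. C5 carries a hydrogen, a methyl group, the changed group and O7. O7 is joined to C4, and C4 carries S6 by a double bond and also a methylthio group. The changed group sits directly on C5, a reacting atom, and it is attached through C3, a reacting atom too. C3 has two hydrogens, H3 among them, and its further substituent is an isopropyl group in the isobutyl member and a methoxy group in the methoxymethyl member.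

In both reactions H3 passes from C3 to S6: H3-S6 forms, H3-C3 breaks and C5-O7 breaks. C3-C5 rises to a double bond, O7-C4 rises to a double bond and C4-S6 drops to a single bond. S6, C4, O7, C5, C3 and H3 form a ring of six atoms in the transition state. One product is the same molecule in both: C4 carries O7 by a double bond, the methylthio group, and S6 with the former H3 on it. The other is a trans alkene with a methyl group on C5, bearing the isopropyl group on C3 in the isobutyl member and the methoxy group on C3 in the methoxymethyl member.

The two barriers have the same kind of zero: the reactant at its lowest located minimum; no lower barrier is named where the two lie within 1.0 kcal/mol; every barrier below is computed at B3LYP-D3(BJ)/def2-SVP in the gas phase; no structure is optimised anew for the other kind of energy: geometries and harmonic frequencies are those of B3LYP-D3(BJ)/def2-SVP; a free energy here means 298.15 K and an ideal gas at 1 atm for every molecule.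

The isobutyl member comes to a barrier of 34.2 kcal/mol in electronic energy, the methoxymethyl member to one of 35.4 kcal/mol; the isobutyl member's is the lower by 1.2 kcal/mol.

In free energy the barrier is 29.2 kcal/mol for the isobutyl member and 30.5 kcal/mol for the methoxymethyl member, a gap of 1.3 kcal/mol with the isobutyl member as the lower.

The barriers move by -5.0 kcal/mol for the isobutyl member and by -4.9 kcal/mol for the methoxymethyl member between electronic energy and free energy; with its sign, as the methoxymethyl member's barrier less the isobutyl member's, the gap reads +1.2 kcal/mol and then +1.3 kcal/mol: a move of 0.1 kcal/mol.

Among 124 counted pairs that 141 reactions of the class form, barriers move by 5.1 kcal/mol in the median, gaps by 0.7 kcal/mol, each taken without its sign; in eight of ten pairs the gap moves by 1.4 kcal/mol at most; where the gap is called in electronic energy, in 86 pairs, the order holds in free energy in 70, turns in none and is too close to call in 16; this pair is among those counted.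

Should a further pair of this class come up, the estimate of the gap in free energy is the gap in electronic energy, to within 1.4 kcal/mol in eight cases of ten; against a gap's 0.7 kcal/mol, a barrier's own median move is 5.1 kcal/mol: twice as much or more; these numbers are on the change of the kind of energy alone, not on how true the harmonic treatment is.

This pair's gap moves by 0.1 kcal/mol, within the allowance of 1.4 kcal/mol; the isobutyl member has the lower barrier in electronic energy and in free energy alike: the order holds.

How often such an estimate holds was counted on some computed cases of the class; for further cases it may hold less often.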